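`[H]/N=[CH:9]/[NH:8][C:3](=O)[C:7](=C)C`

A: The forecaster pictured the step as an extrusion, with the carbon C7 expected to bridge C3 and C9 inside a ring of four atoms.

B: Let me put the structures down. The reactant is `[H]/N=[CH:9]/[NH:8][C:3](=O)[C:7](=C)C`, and the products are `[H]/N=[CH:9]/[C:7](=C)C` and `O=[C:3]=[NH:8]`. C7-C9 forms, C3-C7 breaks and N8-C9 breaks. N8-C3 rises to a double bond. What did the forecaster think such a ring would do to the barrier?

A: The forecaster reasoned that a four-centre rearrangement would be electronically unfavourable. It reasoned that this should push the barrier up. It also expected the reactant to give up its amide and amidine conjugation. The forecaster argued that two sigma bonds would be spent for one sigma and one pi bond.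

B: Did it see anything that would help?

A: The forecaster thought that the migrating carbon could use its pi system as a bridge. It thought that C9 would act as an electrophilic carbon. The forecaster assumed that the lone pair on N8 would push toward C3 and build the cumulene of the leaving fragment. The forecaster concluded that these features should take something off the barrier.

B: And the geometry it had in mind?

A: The forecaster expected C3-C7 to be stretched beyond a normal single bond. It reasoned that C7-C9 should be of similar length because the small ring would force the two carbons close. The forecaster concluded that both bonds to C7 would be about equally made and broken, and that the transition state would be central.

B: That completes the forecast. The saddle point and the energies are the RGD1 data set's: electronic energies at B3LYP-D3/TZVP in the gas phase, each side as the set optimised it, each molecule on its own. The set assigned the saddle point to this reaction with a trained classifier and reports no path followed from it at a DFT level. Bond orders (Wiberg, IAO basis) and IAO charges are ours, at B3LYP-D3(BJ)/def2-SVP on the set's geometries. Which bond do you want to look at?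

A: Take the new bond. The optimised saddle point has a C7-C9 distance of 1.86 Å at the transition state. The forecast of 1.95 Å for C7-C9 came out 0.09 Å too long, which counts as a hit.

B: And the bond that C7 gives up?

A: The calculation finds a C3-C7 distance of 1.66 Å. Concerning this distance, the forecast of 2.00 Å for C3-C7 came out 0.34 Å too long.

B: What of the third changing bond in the ring?

A: The same structure shows an N8-C9 distance of 2.06 Å.

B: Lengths are one measure. How far has each bond come in bond order?

A: By the bond orders, C7-C9 stands at 51% of its change in bond order, and C3-C7 stands at 28% of its change in bond order. The two bonds to C7 are thus less equally made and broken than the forecaster expected. For the carbon-nitrogen bond that breaks, N8-C9 stands at 72% of its change in bond order. C7-C9 is further along than C3-C7 at the transition state, and at the transition state, N8-C9 is further along than C3-C7.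

B: How do the two breaking bonds compare directly?

A: Side by side, the bond order of C3-C7 at the transition state, 0.69, is larger than that of N8-C9, 0.31.

B: And N8-C3?

A: The ring also holds N8-C3 with a bond order of 1.46 at the transition state.

B: Where does that place the saddle point as a whole?

A: On average the three forming and breaking bonds stand at 50% of their change in bond order. As to its position, the blind forecast that the transition state would be central holds: the saddle point is central.

B: Now the energies. What separates the two sides, and what does the way back cost?

A: The step comes with a 12.4 kcal/mol reaction energy. The back reaction has a reverse barrier of 75.0 kcal/mol above the separate products.

B: How high is the climb in the forward direction?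

A: In the calculation the step has an 87.5 kcal/mol barrier above the reactant. On the height: the blind forecast of 82.0 kcal/mol for the barrier came out 5.5 kcal/mol too low.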